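`c1ccc([N-:2][N+:3]#[CH:5])cc1.COC[C:9]#[N:6]>>COC[c:9]1[n:2](-c2ccccc2)[n:3][cH:5][n:6]1`

`Cl[C:5]#[N+:3][N-:2]c1ccccc1.COC[C:9]#[N:6]>>COC[c:9]1[n:2](-c2ccccc2)[n:3][c:5](Cl)[n:6]1`

Taken from left to right as drawn, the one reaction is a 1,3-dipolar cycloaddition of a nitrile imine to a cyano group and so is the other.

One atom separates the two structures: the hydrogen member has a hydrogen on C5, and the chloro member has a chlorine there. On the left-hand side of each reaction stand two molecules. One is the nitrile imine, a chain of three atoms, N2, N3 and C5, with a phenyl ring on N2, a negative formal charge on N2, a positive formal charge on N3, and a triple bond between N3 and C5. The other is a nitrile, the same in both members: a cyano group, with C9 triple-bonded to N6, and a methoxymethyl group on C9. On the right-hand side of each reaction stands one molecule, a triazole. Its ring has five atoms: N2, N3, C5, N6 and C9. Two bonds are new there, C5-N6 and N2-C9, and each joins one end of the chain to one end of the cyano group. No link between two atoms is gone from the drawing. What is gone is the triple bonds: C5-N3 and N6-C9 are ring bonds on the right-hand side, and the formal charges on N2 and N3 are gone too. The changed group sits directly on an atom whose bonds change. On the left-hand side it is on C5, the chain end bonded to N3. On the right-hand side it is on C5 in the ring, between N3 and N6.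

Neither the level nor the medium changes: each number is a reaction energy at B3LYP-D3(BJ)/def2-SVP in the gas phase; reactants and products keep the structures optimised at B3LYP-D3(BJ)/def2-SVP, where their harmonic frequencies are computed as well; which member has the lower, that is the more negative, reaction energy is said only for differences above 1.0 kcal/mol; for both members the reaction energy is taken between the separate, relaxed molecules of the two sides, right-hand side less left-hand side; in the free energies the temperature is 298.15 K and each molecule is an ideal gas at 1 atm; a product that is one molecule has less free motion than the two reactants had, and only the free energy counts that loss of entropy.

The reaction energies in electronic energy are -83.0 kcal/mol (the hydrogen member) and -87.4 kcal/mol (the chloro member); the two differ by 4.4 kcal/mol, with the chloro member the lower.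

In free energy the reaction energy of the hydrogen member is -62.9 kcal/mol and that of the chloro member -67.8 kcal/mol: a difference of 4.9 kcal/mol, and the chloro member lies lower.

Subtracting the hydrogen member's reaction energy from the chloro member's gives the energy of a formal exchange: the chloro member's reaction forwards, the hydrogen member's backwards.

From electronic energy to free energy, +20.1 kcal/mol is the shift of the hydrogen member's reaction energy and +19.6 kcal/mol that of the chloro member's; the difference was -4.4 kcal/mol and becomes -4.9 kcal/mol: a change of 0.5 kcal/mol.

From 34 reactions of this class 30 pairs were formed and counted: one reaction energy shifts by 19.2 kcal/mol and a pair's difference by 0.4 kcal/mol (median sizes); in eight pairs out of ten the difference changes by 1.1 kcal/mol at most; 20 pairs can be ranked in electronic energy, and in free energy the ranking is unchanged in 19, reversed in none and lost, as too close, in 1; that count includes this pair.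

For one more pair from the class, estimate the difference in free energy by the one in electronic energy; eight times out of ten the two lie within 1.1 kcal/mol; of the 20 ranked pairs the ranking survives in 19; the 0.4 kcal/mol of a difference compares with 19.2 kcal/mol for a reaction energy on its own: at least double; what is measured is the change of the kind of energy, not the error of the harmonic treatment.

This pair's own difference changes by 0.5 kcal/mol between the two settings, within the rule's 1.1 kcal/mol; and the chloro member keeps the lower reaction energy from electronic energy to free energy.

How often such an estimate holds was counted on some computed cases of the class; for further cases it may hold less often.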